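How high is the barrier of this step, and how far does that number differ from one level of theory to another?

Let us start with the drawing: `C[N+:5](C)([O-:8])[CH:7]1CC(C#N)(C#N)[CH2:1]1>>C[N:5](C)[OH:8].N#CC1(C#N)C[CH:7]=[CH:1]1`. Look at C7, one corner of a four-membered ring. It carries N5, a positively charged nitrogen with two methyl groups and with O8 as its negatively charged oxygen. Beside C7 in the ring stands C1, which bears H1. C1 is also joined to the ring carbon with the two cyano groups, and a methylene group links that carbon back to C7. On the right of the arrow, the former H1 sits on O8, N5 has parted from C7, and the four-membered ring keeps both cyano groups. The bonds to watch are these: H1-O8 forms, H1-C1 breaks, C7-N5 breaks, and C1-C7 rises to a double bond. As drawn, from left to right, this step is a Cope elimination.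

The saddle point of this step and the minima on both sides were optimised at B3LYP-D3(BJ)/def2-SVP in gas phase, and every other level here is a single point on those geometries. That leaves three questions. How high is the barrier at the geometry's own level? What does each other level give for this saddle point? And which way, and by how much, does each of them differ from the geometry's own level?

For what comes, energies are given in electronic energy at B3LYP-D3(BJ)/def2-SVP in the gas phase and a barrier is counted from the reactant at its lowest located minimum, unless something else is named. Our reference for this step is a barrier of 22.7 kcal/mol at B3LYP-D3(BJ)/def2-SVP in the gas phase, in electronic energy, above the reactant at its lowest located minimum.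

Now the single points, taken one basis set and one functional after another. The first shows a barrier of 26.1 kcal/mol at B3LYP/6-31G(d)//B3LYP-D3(BJ)/def2-SVP in the gas phase, in electronic energy, above the reactant at its lowest located minimum. The second carries a barrier of 26.7 kcal/mol at B3LYP-D3(BJ)/6-31G(d)//B3LYP-D3(BJ)/def2-SVP in the gas phase, in electronic energy, above the reactant at its lowest located minimum. The third arrives at a barrier of 25.8 kcal/mol at B3LYP-D3(BJ)/def2-TZVP//B3LYP-D3(BJ)/def2-SVP in the gas phase, in electronic energy, above the reactant at its lowest located minimum. A fourth has a barrier of 29.4 kcal/mol at ωB97M-V/def2-TZVP//B3LYP-D3(BJ)/def2-SVP in the gas phase, in electronic energy, above the reactant at its lowest located minimum. And the fifth stands at a barrier of 28.9 kcal/mol at ωB97X-D/6-311+G(d,p)//B3LYP-D3(BJ)/def2-SVP in the gas phase, in electronic energy, above the reactant at its lowest located minimum.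

What about the two ends of the step? Our reference level has a 17.0 kcal/mol reaction energy at B3LYP-D3(BJ)/def2-SVP in the gas phase, in electronic energy, between the separate, relaxed molecules of the two sides. The single points, in the same order, begin with a 12.2 kcal/mol reaction energy at B3LYP/6-31G(d)//B3LYP-D3(BJ)/def2-SVP in the gas phase, in electronic energy, between the separate, relaxed molecules of the two sides and a 20.0 kcal/mol reaction energy at B3LYP-D3(BJ)/6-31G(d)//B3LYP-D3(BJ)/def2-SVP in the gas phase, in electronic energy, between the separate, relaxed molecules of the two sides. Then come a 14.1 kcal/mol reaction energy at B3LYP-D3(BJ)/def2-TZVP//B3LYP-D3(BJ)/def2-SVP in the gas phase, in electronic energy, between the separate, relaxed molecules of the two sides and a 16.4 kcal/mol reaction energy at ωB97M-V/def2-TZVP//B3LYP-D3(BJ)/def2-SVP in the gas phase, in electronic energy, between the separate, relaxed molecules of the two sides. The last of them is a 17.1 kcal/mol reaction energy at ωB97X-D/6-311+G(d,p)//B3LYP-D3(BJ)/def2-SVP in the gas phase, in electronic energy, between the separate, relaxed molecules of the two sides.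

Now we can answer your second question directly, level by level, keeping to the same order for the barrier. To begin with, set against B3LYP-D3(BJ)/def2-SVP, B3LYP/6-31G(d)//B3LYP-D3(BJ)/def2-SVP raises the barrier, counted from the reactant at its lowest located minimum, by 3.4 kcal/mol; both barriers are in electronic energy in the gas phase. Next, set against B3LYP-D3(BJ)/def2-SVP, B3LYP-D3(BJ)/6-31G(d)//B3LYP-D3(BJ)/def2-SVP raises the barrier, counted from the reactant at its lowest located minimum, by 4.0 kcal/mol; both barriers are in electronic energy in the gas phase. For the third single point, set against B3LYP-D3(BJ)/def2-SVP, B3LYP-D3(BJ)/def2-TZVP//B3LYP-D3(BJ)/def2-SVP raises the barrier, counted from the reactant at its lowest located minimum, by 3.1 kcal/mol; both barriers are in electronic energy in the gas phase. For the fourth, set against B3LYP-D3(BJ)/def2-SVP, ωB97M-V/def2-TZVP//B3LYP-D3(BJ)/def2-SVP raises the barrier, counted from the reactant at its lowest located minimum, by 6.7 kcal/mol; both barriers are in electronic energy in the gas phase. Finally, set against B3LYP-D3(BJ)/def2-SVP, ωB97X-D/6-311+G(d,p)//B3LYP-D3(BJ)/def2-SVP raises the barrier, counted from the reactant at its lowest located minimum, by 6.2 kcal/mol; both barriers are in electronic energy in the gas phase.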